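`Br[C:2]([CH:5]=[CH2:3])=[CH2:8].COc1ccccc1[CH:4]=[O:7]`

What is the barrier of this step, and on which choices does its number depend? Bromine sits on C2, the inner diene carbon bonded to the methylene end C8 and to C5, and C5 carries the other methylene end C3. On the aldehyde, C4 bears an aromatic ring with a methoxy group on the neighbouring ring carbon, and O7 is double-bonded to C4. The reaction as drawn is `Br[C:2]([CH:5]=[CH2:3])=[CH2:8].COc1ccccc1[CH:4]=[O:7]>>COc1ccccc1[C@@H:4]1[CH2:8][C:2](Br)=[CH:5][CH2:3][O:7]1`. The step drawn here, read from left to right, is a hetero-Diels-Alder reaction of a diene with a heterodienophile. C8-C4 and C3-O7 form as new bonds and close a ring of six atoms. C2-C5 rises to a double bond. C8-C2, C5-C3 and C4-O7 each drop to a single bond.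

The forecaster reasoned that an aldehyde carbonyl without a Lewis acid would be a poor dienophile. It expected a barrier above that of a typical all-carbon cycloaddition. The forecaster argued that two pi bonds become two sigma bonds, so the step should release energy. It reasoned that the new carbon-oxygen bond replaces a strong carbonyl pi bond and that conjugation with the aryl ring is lost. A moderate release of energy would be the result, rather than a large one.

Before any number, the count has to be fixed. Unless something else is named, an energy here is an electronic energy at ωB97M-V/def2-TZVP on geometries from B3LYP-D3(BJ)/def2-SVP in the gas phase and a barrier is counted from the separated molecules. The calculation gives a barrier of 22.2 kcal/mol above the separated molecules, in electronic energy at ωB97M-V/def2-TZVP//B3LYP-D3(BJ)/def2-SVP in the gas phase. The blind forecast of 28.5 kcal/mol for the barrier in electronic energy above the separated molecules at ωB97M-V/def2-TZVP//B3LYP-D3(BJ)/def2-SVP in the gas phase was 6.3 kcal/mol too high.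

Now the kind of energy changes, one term at a time. Including zero-point energy yields a barrier of 24.0 kcal/mol above the separated molecules, in electronic energy with zero-point energy at ωB97M-V/def2-TZVP//B3LYP-D3(BJ)/def2-SVP in the gas phase. For enthalpy the figure is a barrier of 23.1 kcal/mol above the separated molecules, in enthalpy at ωB97M-V/def2-TZVP//B3LYP-D3(BJ)/def2-SVP in the gas phase. The free energy of activation is the free-energy difference between the saddle point and the starting species, the quantity that enters a rate expression. The harmonic treatment arrives at a barrier of 37.7 kcal/mol above the separated molecules, in free energy (harmonic, 1 atm) at ωB97M-V/def2-TZVP//B3LYP-D3(BJ)/def2-SVP in the gas phase. Treating the low modes after Grimme leads to a barrier of 38.8 kcal/mol above the separated molecules, in free energy (low modes after Grimme, 1 atm) at ωB97M-V/def2-TZVP//B3LYP-D3(BJ)/def2-SVP in the gas phase. Moving the standard state from a pressure to a concentration leaves a barrier of 35.8 kcal/mol above the separated molecules, in free energy (harmonic, 1 M) at ωB97M-V/def2-TZVP//B3LYP-D3(BJ)/def2-SVP in the gas phase, and the Grimme treatment on that state has a barrier of 36.9 kcal/mol above the separated molecules, in free energy (low modes after Grimme, 1 M) at ωB97M-V/def2-TZVP//B3LYP-D3(BJ)/def2-SVP in the gas phase.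

All of these count from the separated molecules. The minimum at the reactant end of the path is the complex of the two partners, a second zero. From there the count comes to a barrier of 27.4 kcal/mol above the complex of the two partners, in electronic energy at ωB97M-V/def2-TZVP//B3LYP-D3(BJ)/def2-SVP in the gas phase. The same zero carries a barrier of 30.9 kcal/mol above the complex of the two partners, in free energy (harmonic, 1 M) at ωB97M-V/def2-TZVP//B3LYP-D3(BJ)/def2-SVP in the gas phase. Counted from the complex of the two partners the barrier in electronic energy at B3LYP-D3(BJ)/def2-SVP in the gas phase is 7.2 kcal/mol higher than counted from the separated molecules. Keep basis-set superposition in mind: with a double-zeta basis, partners that sit close use each other's basis functions, so the complex and the saddle point both come out a few kcal/mol too low relative to the separated molecules.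

Where does the step lead? The path has a reaction energy that comes to -16.8 kcal/mol between the minima at the two ends of the path, in electronic energy at ωB97M-V/def2-TZVP//B3LYP-D3(BJ)/def2-SVP in the gas phase. The smaller basis has a reaction energy that comes to -13.8 kcal/mol between the minima at the two ends of the path, in electronic energy at B3LYP-D3(BJ)/def2-SVP in the gas phase. The step has a reaction energy that comes to -26.7 kcal/mol between the separate, relaxed molecules of the two sides, in electronic energy at ωB97M-V/def2-TZVP//B3LYP-D3(BJ)/def2-SVP in the gas phase. The blind forecast of -17.0 kcal/mol for the reaction energy in electronic energy between the separate, relaxed molecules of the two sides at ωB97M-V/def2-TZVP//B3LYP-D3(BJ)/def2-SVP in the gas phase was 9.7 kcal/mol too high.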